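The bonds to be made and broken are read off the labelled reaction `CN1[CH2:1][C:8](c2ccc(F)cc2)=[C:3](C)[CH2:7]1>>Cn1[cH:1][c:8](-c2ccc(F)cc2)[c:3](C)[cH:7]1.[H][H]`. As drawn, from left to right, this step is a loss of dihydrogen from a five-membered ring (a 1,4-elimination across the ring). The reactant `C[C:3]1=[C:8](c2ccc(F)cc2)[CH2:1]N(C)[CH2:7]1` is a dihydropyrrole, a five-membered ring of one nitrogen and four carbons. The ring nitrogen carries a methyl group and is bonded to C1 and C7, the two methylene carbons of the ring. C1 is bonded to C8 and C7 to C3, and a double bond joins C8 to C3. C8 bears a phenyl ring with a fluorine para to the point of attachment, while C3 bears a methyl group. The two ends of the double bond therefore carry different substituents, and C1 and C7 are different positions as drawn. Each methylene carbon bears two hydrogens, and one of each pair reacts: H1 on C1 and H7 on C7. The H1-C1 bond breaks, and the C7-H7 bond breaks. The new bond H1-H7 forms between these two hydrogens, which leave as dihydrogen, `[H][H]`. Within the ring, C1-C8 gains double-bond character, C3-C7 gains double-bond character, and C8-C3 drops to a single bond. The ring nitrogen keeps its methyl group and forms no new bond, and the fluorophenyl group stays on C8. The product `C[c:3]1[cH:7]n(C)[cH:1][c:8]1-c1ccc(F)cc1` is a pyrrole in which C1 and C7 each bear one hydrogen. Counted from the reactant at its lowest located minimum: electronic energies, gas phase, geometries from B3LYP-D3(BJ)/def2-SVP throughout. At B3LYP-D3(BJ)/def2-SVP this step's barrier is 45.8 kcal/mol, at ωB97M-V/def2-TZVP 48.2 kcal/mol: a move by +2.4 kcal/mol. The class's own record, 149 steps computed alike: a median move of +2.8 kcal/mol, eight of ten from +2.2 kcal/mol to +3.6 kcal/mol: this step lies inside that span. The barrier at B3LYP-D3(BJ)/def2-SVP with the class's median added came within 0.8 kcal/mol of the barrier at ωB97M-V/def2-TZVP in eight of ten or more of these steps: allow for as much on a next step of the class. For this step the sum is 48.6 kcal/mol and the barrier at ωB97M-V/def2-TZVP 48.2 kcal/mol: 0.4 kcal/mol apart, within the allowance.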